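I begin with what forms and what breaks, and I set the step down first: `[CoH:6]<-1(<-[P:2](C)(C)c2ccccc2)(<-[C-]#[O+])(<-[C-:4]#[O+])<-[CH2:5]=[CH:3]1[C@]1(CC2[C@@H](O)C=C[C@H](O)C=2C[C@H]1C(C)=C)C>>[Co:6](<-[C-]#[O+])(<-[P:2](C)(C)c1ccccc1)(<-[C-:4]#[O+])[C@@H:3]([C@@]1([C@H](C(=C)C)CC2=C([C@H](C=C[C@@H]2O)O)C1)C)[CH3:5]`. C5-H6 forms, and Co6-H6 and Co6-C5 pass into an agostic contact. What happens here is a hydride shift from cobalt to the end carbon of a bound alkene. I read the metal next. Co6 carries H6 and holds the alkene C3-C5 side-on. The ligands on Co6 at the start include dimethylphenylphosphine and two carbon monoxide ligands. The alkene carbon C3 carries a ring carbon of two fused carbon rings, and that skeleton bears a methyl group, an isopropenyl group and two hydroxyl groups. The neural network potential OrbMol v2 yielded both energies and geometries; OrbMol v2 was fitted to ωB97M-V/def2-TZVPD, and a small network trained at this level on like steps corrected both geometries and energies. In the end drawing C3 sits on Co6 as an alkyl carbon, and C5 has become a methyl group with the former H6 in it.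

The drawing leaves me questions. Does H6 part from the metal entirely? Though it is not drawn, at the end H6 and C5 are still held by Co6, an agostic contact. How does the alkene lie on the metal? At the start the alkene lies across the line from Co6 to H6, and at the saddle point it is still partly turned. Where is P2 during the shift? At the start P2 stands beside H6 on Co6, and at the end it still stands beside H6. Could the ligands sit another way round on Co6? Forms with the ligands rearranged were not computed. The ring alkene and the isopropenyl group are also there. Did anyone test them? No other reactive group of the molecule was tried. Which spin state do I use? All three points were calculated as singlets.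

Now I walk the three points, and I follow the moving hydrogen first. C5-H6 runs from 1.62 Å at the top of the barrier to 1.17 Å in the final form. Co6-H6 runs from 1.47 Å in the starting form to 1.48 Å at the top of the barrier and to 1.71 Å in the final form. Then I turn to the carbon it lands on. Co6-C5 is 2.07 Å in the starting form, 2.08 Å at the top of the barrier and 2.18 Å in the final form. At the top of the barrier C3-C5 is 1.42 Å; it is 1.39 Å in the starting form and 1.50 Å in the final form. The other alkene carbon and a carbonyl carbon finish my picture. Co6-C3 goes from 2.07 Å at the top of the barrier to 1.98 Å in the final form. Co6-C4 moves from 1.80 Å in the starting form to 1.77 Å at the top of the barrier and to 1.76 Å in the final form. At the top of the barrier the angle C3-Co6-H6 comes to 83°.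

Now I take the energies. The zero is the starting minimum, in gas-phase electronic energy. The step carries a 12.0 kcal/mol barrier. The barrier rests on one starting conformer. The end lies 1.7 kcal/mol above the start, which leaves 10.3 kcal/mol for the reverse step. What else remains open? The other steps of the cycle were not calculated. Does the motion of the hydrogen touch these figures? Zero-point energy is not part of the electronic energies, and a hydrogen moves in this step. Which carbon ends on cobalt was set by the drawing and not found by the calculation.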